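How high is the barrier of the step `C/[N:8]=[N+:3](\C)[N-:4]c1ccccc1F.C[C:7]#[CH:6]>>C[N:8]1[N:3](C)[N:4](c2ccccc2F)[C:7](C)=[CH:6]1`, and in which kind of energy and from which starting point is that height counted? On the left, N8 carries a methyl group, N3 carries a methyl group and the formal positive charge, and N4 carries the formal negative charge and a phenyl ring with fluorine next to the point of attachment. In the alkyne, C7 bears a methyl group and C6 a hydrogen. Two bonds form, N8-C6 and N4-C7, and they close a ring of five atoms. In the same step N8-N3 drops to a single bond, and the triple bond C6-C7 becomes a double bond.

The step drawn here, read from left to right, is a 1,3-dipolar cycloaddition of an azimine to an alkyne.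

The forecaster reasoned that an unactivated alkyne would offer only a moderate orbital match. It reasoned that the stabilized dipole would place the barrier a bit above the lower end of the usual range for such a pair. The forecaster argued that two new nitrogen-carbon sigma bonds replacing two pi bonds would make the step strongly exothermic. It thought that the adjacent nitrogen-nitrogen single bonds of the ring and the delocalization in the dipole would shrink that gain.

Unless something else is named, an energy here is an electronic energy at ωB97M-V/def2-TZVP on geometries from B3LYP-D3(BJ)/def2-SVP in the gas phase, and a barrier is counted from the separated molecules. The calculation finds a barrier of 17.0 kcal/mol in electronic energy above the separated molecules at ωB97M-V/def2-TZVP//B3LYP-D3(BJ)/def2-SVP in the gas phase. The blind forecast of 17.0 kcal/mol for the barrier in electronic energy above the separated molecules at ωB97M-V/def2-TZVP//B3LYP-D3(BJ)/def2-SVP in the gas phase was exactly right, which counts as a hit.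

The first correction brings a barrier of 17.9 kcal/mol in electronic energy with zero-point energy above the separated molecules at ωB97M-V/def2-TZVP//B3LYP-D3(BJ)/def2-SVP in the gas phase. Next comes a barrier of 17.4 kcal/mol in enthalpy above the separated molecules at ωB97M-V/def2-TZVP//B3LYP-D3(BJ)/def2-SVP in the gas phase. The free energy of activation is the difference in Gibbs energy between the saddle point and the starting state at a fixed temperature and standard state. For this step the calculation yields a barrier of 29.8 kcal/mol in free energy (harmonic, 1 atm) above the separated molecules at ωB97M-V/def2-TZVP//B3LYP-D3(BJ)/def2-SVP in the gas phase. The treatment of low modes gives a barrier of 30.0 kcal/mol in free energy (low modes after Grimme, 1 atm) above the separated molecules at ωB97M-V/def2-TZVP//B3LYP-D3(BJ)/def2-SVP in the gas phase. The change of standard state gives a barrier of 27.9 kcal/mol in free energy (harmonic, 1 M) above the separated molecules at ωB97M-V/def2-TZVP//B3LYP-D3(BJ)/def2-SVP in the gas phase. Both changes at once give a barrier of 28.1 kcal/mol in free energy (low modes after Grimme, 1 M) above the separated molecules at ωB97M-V/def2-TZVP//B3LYP-D3(BJ)/def2-SVP in the gas phase.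

All of these barriers start from the separated molecules. The other starting point is the complex of the two partners. From there the calculation has a barrier of 22.9 kcal/mol in electronic energy above the complex of the two partners at ωB97M-V/def2-TZVP//B3LYP-D3(BJ)/def2-SVP in the gas phase. The same start gives a barrier of 26.0 kcal/mol in free energy (harmonic, 1 atm) above the complex of the two partners at ωB97M-V/def2-TZVP//B3LYP-D3(BJ)/def2-SVP in the gas phase. How far apart do the two zeros lie? Counted from the complex of the two partners the barrier in electronic energy at B3LYP-D3(BJ)/def2-SVP in the gas phase is 7.8 kcal/mol higher than counted from the separated molecules. One caution: in a basis of this size each partner borrows the other's basis functions once the two are close, which lowers the complex and the transition state by a few kcal/mol against the separated molecules (basis-set superposition).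

Where does the step lead? The step ends with a reaction energy of -55.7 kcal/mol in electronic energy between the separate, relaxed molecules of the two sides at ωB97M-V/def2-TZVP//B3LYP-D3(BJ)/def2-SVP in the gas phase. The path has a reaction energy of -43.0 kcal/mol in electronic energy between the minima at the two ends of the path at ωB97M-V/def2-TZVP//B3LYP-D3(BJ)/def2-SVP in the gas phase. The same path also shows a reaction energy of -39.0 kcal/mol in electronic energy between the minima at the two ends of the path at B3LYP-D3(BJ)/def2-SVP in the gas phase. The blind forecast of -42.0 kcal/mol for the reaction energy in electronic energy between the separate, relaxed molecules of the two sides at ωB97M-V/def2-TZVP//B3LYP-D3(BJ)/def2-SVP in the gas phase was 13.7 kcal/mol too high.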